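The forecaster's first thought went to the five-membered ring and to the small molecule that it should shed. The step as drawn is `C[c:3]1[n:4][n:9](-c2cccc(-c3ccoc3)c2)[c:8](=O)[o:5]1>>C[C:3]#[N+:4][N-:9]c1cccc(-c2ccoc2)c1.O=[C:8]=[O:5]`. The step drawn here, read from left to right, is a loss of carbon dioxide from a 1,3,4-oxadiazol-2(3H)-one to a nitrile imine. The ring of the reactant is built from C3, N4, N9, C8 and O5. C3 carries the methyl group, N9 carries the aryl group, and C8 carries the exocyclic oxygen. Two ring bonds break, C3-O5 and N9-C8. C8 leaves with O5 and the exocyclic oxygen as carbon dioxide. The atoms C3, N4 and N9 remain as an open chain, drawn with a triple bond between C3 and N4, a positive charge on N4 and a negative charge on N9. No new bond appears in the drawing.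

The forecaster weighed what the step should cost against what it should return. It reasoned that the ring should be stabilized and that both breaking bonds should resist: a carbon-oxygen single bond in a carbonate-like unit and a nitrogen-carbonyl bond with amide-type stabilization. The forecaster argued that the products should gain a strong carbon-oxygen double bond in carbon dioxide and a delocalized dipole. It thought that the aryl group on N9 should help, since the negative charge should spread from N9 into the arene. It judged that such a thermolysis should need strong heating and that the barrier should reflect this balance. The forecaster reasoned next about the two breaking bonds. It expected C3-O5 to be stretched further than N9-C8 at the transition state. It reasoned that O5 should pass readily into carbon dioxide and that the nitrogen-carbonyl bond should keep more of its amide stabilization. The forecaster pictured both bonds as extended and the energy balance as uphill, and it concluded that the transition state should stand in the middle of the path.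

The level is ωB97M-V/def2-TZVP//B3LYP-D3(BJ)/def2-SVP in the gas phase and the energies are given in electronic energy with zero-point energy, unless something else is named; a barrier is counted from the reactant at its lowest located minimum. In the calculation, the path has a single stage. The energy balance of the step comes out as a 45.2 kcal/mol reaction energy in electronic energy with zero-point energy between the separate, relaxed molecules of the two sides at ωB97M-V/def2-TZVP//B3LYP-D3(BJ)/def2-SVP in the gas phase. For the climb to the transition state, the calculation gives a barrier of 55.9 kcal/mol in electronic energy with zero-point energy above the reactant at its lowest located minimum at ωB97M-V/def2-TZVP//B3LYP-D3(BJ)/def2-SVP in the gas phase. The blind forecast of 33.0 kcal/mol for the barrier in electronic energy with zero-point energy above the reactant at its lowest located minimum at ωB97M-V/def2-TZVP//B3LYP-D3(BJ)/def2-SVP in the gas phase lies 22.9 kcal/mol under the calculated value.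

Geometry comes next, beginning with the two bonds that break. The reactant ring has C3-O5 at 1.36 Å at the reactant end of the path and N9-C8 at 1.38 Å. The optimised transition state has C3-O5 at 2.31 Å at the transition state. The forecast of 2.05 Å for C3-O5 is 0.26 Å shorter than the calculated value. On the nitrogen side of the ring, the same structure has N9-C8 at 1.76 Å. The forecast of 1.80 Å for N9-C8 is 0.04 Å longer than the calculated value and counts as a hit.

The electrons can now be followed. Charges are IAO charges and bond orders are Wiberg bond orders in the IAO basis, at B3LYP-D3(BJ)/def2-SVP. The reactant carries C3 with a charge of 0.32 e at the reactant end of the path, O5 with a charge of -0.30 e and C8 with a charge of 0.54 e. The transition state carries C3 with a charge of 0.24 e at the transition state, O5 with a charge of -0.49 e and C8 with a charge of 0.58 e. The bonds that remain in the two fragments show a C3-N4 bond order of 2.24, a C8-O5 bond order of 1.61 and an N4-N9 bond order of 1.24. The two ring bonds that break show a C3-O5 bond order of 0.14 and an N9-C8 bond order of 0.54. C3-O5 has covered 86% of the way to its product bond order, and N9-C8 has covered 54% of the way to its product bond order. C3-O5 is further along than N9-C8 at the transition state. On average the two breaking bonds stand at 70% of their change in bond order at the transition state, with a synchronicity of 0.76 at the transition state. As to the place of the transition state along the path, the blind forecast that the transition state would be central does not hold: this is a late transition state.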